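A: The forecaster saw two drawings, `C[C@@H:6]1[N:3]([CH3:7])[C@@H:1]1C` and `C/[CH:6]=[N:3]/[CH:1](C)[CH3:7]`, the bonds that change, and the method. It saw no energy, no distance and no bond order.

B: What do the drawings alone say?

A: A three-membered ring of N3, C1 and C6, with the methyl carbon C7 on nitrogen. C6-C1 breaks, N3-C7 breaks, and C1-C7 forms. N3 stays bonded to C1 in both drawings, and the product is an open chain with a double bond between C6 and N3.

B: How did the reasoning get from there to a barrier?

A: The forecaster reasoned that a saturated methyl group would have no pi system to support it while it bridged. It thought that the nitrogen lone pair would push density toward the migrating group and give its departure no help. The opening of the ring was expected to give some relief. The forecaster concluded that the barrier would still stand above ordinary pericyclic values.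

B: And the geometry of the saddle point?

A: The methyl group was expected to sit roughly midway between origin and destination, and the forming bond should be somewhat longer than the breaking one. The forecaster judged bond making and bond breaking to be roughly balanced, so it guessed a central transition state.

B: Then the distances, starting with the bond that is given up.

A: The reacting atoms form a ring of four atoms. The methyl carbon starts with N3-C7 measuring 1.45 Å at the reactant end of the path, and the optimised saddle point has N3-C7 measuring 1.90 Å at the transition state. The forecast of 2.05 Å for N3-C7 was 0.15 Å too long, which counts as a hit.

B: What of the new bond?

A: The same structure shows C1-C7 measuring 1.84 Å. For that distance, the forecast of 2.15 Å for C1-C7 was 0.31 Å too long. The guess that the forming bond would be longer than the breaking one does not hold: C1-C7 is slightly shorter than N3-C7.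

B: How high is the climb? State the convention.

A: Throughout, the level is M06-2X/def2-TZVP//B3LYP-D3(BJ)/def2-SVP in the gas phase and the energies are given in electronic energy, unless something else is named; a barrier is counted from the minimum at the reactant end of the path. The calculation finds a barrier of 92.7 kcal/mol in electronic energy above the minimum at the reactant end of the path at M06-2X/def2-TZVP//B3LYP-D3(BJ)/def2-SVP in the gas phase. The blind forecast of 70.0 kcal/mol for the barrier in electronic energy above the minimum at the reactant end of the path at M06-2X/def2-TZVP//B3LYP-D3(BJ)/def2-SVP in the gas phase was 22.7 kcal/mol too low.

B: And the other end of the path?

A: There the computed result is a reaction energy in electronic energy between the minima at the two ends of the path at M06-2X/def2-TZVP//B3LYP-D3(BJ)/def2-SVP in the gas phase that comes to -15.1 kcal/mol.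

B: How far has each bond come at the top?

A: A word on definitions: bond orders are Wiberg bond orders in the IAO basis and charges are IAO charges, at B3LYP-D3(BJ)/def2-SVP. For the methyl group, N3-C7 stands at 58% of its change in bond order at the transition state, and C1-C7 stands at 54% of its change in bond order. For the ring bond, C6-C1 stands at 7% of its change in bond order.

B: What does the sequence look like?

A: Along the path N3-C7 changes before C6-C1, and along the path C1-C7 changes before C6-C1.

B: The overall figure?

A: On average the three forming and breaking bonds stand at 40% of their change in bond order at the transition state. As to where the saddle point lies, the blind forecast that the transition state would be central does not hold: the transition state is early.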